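Which bonds have to be made, and which broken, between the labelled atoms of `CS[CH:6]=[C:4]=O.CO[C:5](OC)=[CH2:9]>>CO[C:5]1(OC)[C:4](=O)[C@H:6](SC)[CH2:9]1`?

The step drawn here, read from left to right, is a [2+2] cycloaddition of a ketene with an alkene to a cyclobutanone.

What are the two molecules on the left? The ketene is `CS[CH:6]=[C:4]=O`, with C6 double-bonded to C4 and C4 double-bonded to oxygen. The alkene is `CO[C:5](OC)=[CH2:9]`, with C5 double-bonded to C9.

What stands on the right? The product side is the single molecule `CO[C:5]1(OC)[C:4](=O)[C@H:6](SC)[CH2:9]1`. Its ring has four members, all of them carbon.

Which bonds change? Two bonds form. C6-C9 forms between the outer carbon of the ketene and the methylene end of the alkene. C4-C5 forms between the central carbon of the ketene and the other alkene carbon. No bond is lost outright. C6-C4 drops to a single bond, and C5-C9 drops to a single bond.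

What sits at the reacting atoms? C6 carries the methylthio group and one hydrogen, and on the product side it is a stereocentre, drawn in one configuration. C5 carries two methoxy groups. C9 carries two hydrogens. C4 carries the oxygen, which is a ketone oxygen on the product side.

Throughout this class two molecules become one; a single level serves throughout, B3LYP-D3(BJ)/def2-SVP in the gas phase, for geometries and harmonic frequencies too; for both reaction energies the reactant side's energy is taken off the product side's: a difference between the separate, relaxed molecules of the two sides.

In electronic energy the reaction energy is -22.7 kcal/mol, with zero-point energy -19.3 kcal/mol: this step's correction comes to +3.4 kcal/mol.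

Zero-point energy is what vibrations hold even at absolute zero; one molecule made from two has more vibrations than the two had together.

Whatever the class, over 22,029 computed steps in which two molecules become one, the largest with 28 non-hydrogen atoms, the middle one of the corrections is +4.5 kcal/mol; four in five stay between +3.4 kcal/mol and +5.6 kcal/mol; so a step of no known class is estimated by its electronic reaction energy plus 4.5 kcal/mol, with 1.1 kcal/mol as the margin. That count is mostly of cycloadditions, though, and a whole class of any kind can lie outside its margin.

Set apart as this class, 85 counted steps show a median correction of +4.1 kcal/mol, with +3.5 kcal/mol to +5.0 kcal/mol for four in five; the step told here stands under that range.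

With the class known, add 4.1 kcal/mol to a further step's electronic reaction energy to get the one with zero-point energy, with a margin of 0.9 kcal/mol, that range's farthest reach from its median; such a margin covers the correction alone and says nothing of how accurate either reaction energy is.

For this step the count of molecules alone leads to -18.2 kcal/mol, the calculation to -19.3 kcal/mol: a gap of 1.1 kcal/mol, inside the count's margin of 1.1 kcal/mol.

The class's rule, worked likewise: -22.7 kcal/mol plus 4.1 kcal/mol gives -18.6 kcal/mol, 0.7 kcal/mol from the computed -19.3 kcal/mol, inside the class's margin of 0.9 kcal/mol; the nearer estimate is the class's; a step beyond the end of the class's range that lies nearer the median can still lie inside the class's margin, which is that range's longer side.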